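Student: What has to happen for this azide and this alkyne to end up as a single ring?

Tutor: Start with the bonds. In `COc1cccc([N:6]=[N+:5]=[N-:2])c1.CO[C:7]#[CH:1]>>COc1cccc(-[n:6]2[n:5][n:2][cH:1][c:7]2OC)c1` two bonds have to be made, N6-C7 and N2-C1, and none is drawn as broken. The step drawn here, read from left to right, is a 1,3-dipolar cycloaddition of an azide to an alkyne.

Take the left side atom by atom. In `COc1cccc([N:6]=[N+:5]=[N-:2])c1` the chain runs N6, N5, N2. N6 carries the aryl ring with its methoxy group, N5 is drawn with a formal plus charge and N2 with a formal minus charge. In `[CH:1]#[C:7]OC` the carbons C7 and C1 are joined by a triple bond. C7 carries the methoxy oxygen and C1 carries a hydrogen.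

Now the right side. Walk round the ring in `COc1cccc(-[n:6]2[n:5][n:2][cH:1][c:7]2OC)c1` and you meet N6, N5, N2, C1, C7, and then N6 again. That makes a ring of five atoms, with no formal charges drawn on it. N2, the end of the old chain, is bonded to the hydrogen-bearing carbon C1, so N6, with its aryl ring, is bonded to C7, the carbon with the methoxy group. N6-N5, N5-N2 and C7-C1 stay in the drawing as ring bonds, and no atom leaves.

That much you can read from the drawing. For the rest we need the calculation. For the numbers below, the setting, unless another is named: electronic energy, B3LYP-D3(BJ)/def2-SVP, the gas phase, with a barrier measured from the complex of the two partners. Bond orders are Wiberg bond orders in the IAO basis and charges are IAO charges.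

Let us walk along the path from the reactant end. Where does the transition state lie? The transition state lies at 30% of the stretch of the path in which the bonds change.

Now look at the distances N6-C7 and N2-C1. The point at 30% of the stretch of the path in which the bonds change has an electronic energy at B3LYP-D3(BJ)/def2-SVP in the gas phase of 19.8 kcal/mol above the complex of the two partners, with 2.18 Å for N6-C7 (bond order 0.25), 2.20 Å for N2-C1 (0.29).

How high is the barrier? The calculation gives a barrier of 19.8 kcal/mol in electronic energy above the complex of the two partners at B3LYP-D3(BJ)/def2-SVP in the gas phase. Beside that stands a barrier of 24.4 kcal/mol in electronic energy above the complex of the two partners at ωB97M-V/def2-TZVP//B3LYP-D3(BJ)/def2-SVP in the gas phase.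

How far have the two forming bonds come at the transition state? At the transition state the two forming bonds stand, on average, at 21% of their change in bond order; under 40% counts as early and over 60% as late, so it is early; the per cent of the stretch measures something else, the place on the way. Along the path the bonds change in one stage.

Keep your eye on the distances N6-C7 and N2-C1 once more. The point at 74% of the stretch of the path in which the bonds change has an electronic energy at B3LYP-D3(BJ)/def2-SVP in the gas phase of 18.3 kcal/mol below the complex of the two partners, with 1.76 Å for N6-C7 (bond order 0.83), 1.62 Å for N2-C1 (0.99).

From the point at 74% of that stretch the energy has 51.1 kcal/mol yet to fall to the minimum at the product end of the path. The calculation finds a -69.4 kcal/mol reaction energy in electronic energy between the minima at the two ends of the path at B3LYP-D3(BJ)/def2-SVP in the gas phase.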